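`CC(=O)[N-:4]/[N+:1](C)=[N:7]/C(F)F.C[CH:8]=[CH2:6]`

Ring, to start with. Five atoms carry the change: N4, N1, N7, C6 and C8. I write the step down as drawn: `CC(=O)[N-:4]/[N+:1](C)=[N:7]/C(F)F.C[CH:8]=[CH2:6]>>CC(=O)[N:4]1[N:1](C)[N:7](C(F)F)[CH2:6][C@H:8]1C`. The step drawn here, read from left to right, is a 1,3-dipolar cycloaddition of an azimine to an alkene.

I read the left side now. Three nitrogens make a chain, with N1 in the middle. N4 stands at one end. It carries the acetyl group and the formal negative charge. N1 carries a methyl group and the formal positive charge. N7 stands at the other end, doubly bonded to N1, and it carries the difluoromethyl group. That chain supplies three ring atoms. The alkene supplies two. C8 carries the methyl group, and C6 is the methylene end.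

Now the right side. N4 is bonded to C8 and N7 is bonded to C6, so a five-membered ring closes. Two bonds form: N7-C6 and N4-C8. C6-C8 drops to a single bond. N7-N1 drops to a single bond as well. Each substituent stays on its atom: acetyl on N4, methyl on N1, difluoromethyl on N7, methyl on C8. The drawn product carries no formal charges. That settles the bookkeeping, and I commit to it.

I fix my terms next. Energies are given in electronic energy at B3LYP-D3(BJ)/def2-SVP in the gas phase and a barrier is counted from the complex of the two partners, unless something else is named. The bond orders are of Wiberg's kind, in the IAO basis. The path has a single stage.

I walk the path with my eye on N7-C6 and N4-C8. Once 25% of the stretch of the path in which the bonds change lies behind, the electronic energy at B3LYP-D3(BJ)/def2-SVP in the gas phase has come to 8.8 kcal/mol above the complex of the two partners; N7-C6 measures 2.45 Å (bond order 0.12), N4-C8 measures 2.49 Å (0.11).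

Where does the transition state lie? 53% of the stretch of the path in which the bonds change lies before the transition state. Its shape is exo, with the methyl group on the alkene as the reference group.

How high is the barrier? The calculation gives a barrier that comes to 13.0 kcal/mol in electronic energy above the complex of the two partners at B3LYP-D3(BJ)/def2-SVP in the gas phase. Beside it stands a barrier that comes to 17.7 kcal/mol in electronic energy above the complex of the two partners at ωB97M-V/def2-TZVP//B3LYP-D3(BJ)/def2-SVP in the gas phase.

How far along their change do the two forming bonds stand at the transition state? At the transition state the two forming bonds stand, on average, at 37% of their change in bond order; under 40% counts as early and over 60% as late, so it is early; the per cent of the stretch measures something else, the place on the way.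

I go on along the path and look again at C6, C8, N4 and N7. Once 53% of the stretch of the path in which the bonds change lies behind, the electronic energy at B3LYP-D3(BJ)/def2-SVP in the gas phase has come to 13.0 kcal/mol above the complex of the two partners; N7-C6 measures 2.10 Å (bond order 0.38), N4-C8 measures 2.19 Å (0.33). At 53% of that stretch the path is not yet at its end: the energy there lies 46.0 kcal/mol above the minimum at the product end of the path. The calculation arrives at a -33.0 kcal/mol reaction energy in electronic energy between the minima at the two ends of the path at B3LYP-D3(BJ)/def2-SVP in the gas phase.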